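`Cl[C:4]#[N+:9][O-:5].C[CH:7]=[O:1]`

The ring in which the bonds change holds five atoms: C4, N9 and O5 of `Cl[C:4]#[N+:9][O-:5]`, and O1 and C7 of `C[CH:7]=[O:1]`. Joined, they give `C[C@H:7]1[O:5][N:9]=[C:4](Cl)[O:1]1`. As drawn, from left to right, this step is a 1,3-dipolar cycloaddition of a nitrile oxide to a carbonyl group. In the nitrile oxide, C4 carries the chlorine and is triple-bonded to N9, which bears the formal positive charge, and O5 on N9 bears the formal negative charge. In the carbonyl partner, C7 carries the methyl group and a hydrogen and is double-bonded to O1. Two bonds form. C4-O1 links the chlorine-bearing carbon to the carbonyl oxygen, and O5-C7 links the negatively charged oxygen to the carbonyl carbon. O1-C7 drops to a single bond. Read around the drawn ring, the sequence is C7, O5, N9, C4, O1 and back to C7, with C7 now bonded to both oxygen atoms and C4 still bearing the chlorine. C4-N9 is drawn there as a double bond, and the ring carries no formal charges. C7 is drawn as a stereocentre, with the hydrogen and the methyl group as its two other substituents. What the structures leave open is the height of the barrier and the place of the transition state on the path.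

Energies and bond orders need a convention. For what comes next, unless the sentence names something else, read every energy as electronic energy at B3LYP-D3(BJ)/def2-SVP in the gas phase and every barrier as measured from the complex of the two partners. For the bonds, bond orders are Wiberg bond orders in the IAO basis. Where does the transition state lie? The transition state comes at 37% of the stretch of the path in which the bonds change. The bonds to look at are C4-O1 and O5-C7, and once 37% of the stretch of the path in which the bonds change lies behind, the electronic energy at B3LYP-D3(BJ)/def2-SVP in the gas phase has come to 13.4 kcal/mol above the complex of the two partners; C4-O1 measures 2.00 Å (bond order 0.28), O5-C7 measures 2.16 Å (0.28). How high is the barrier? The calculation puts the step at a barrier that comes to 13.4 kcal/mol in electronic energy above the complex of the two partners at B3LYP-D3(BJ)/def2-SVP in the gas phase. Beside it stands a barrier that comes to 14.3 kcal/mol in electronic energy above the complex of the two partners at ωB97M-V/def2-TZVP//B3LYP-D3(BJ)/def2-SVP in the gas phase. How far have the two forming bonds come at the transition state? At the transition state the two forming bonds stand, on average, at 27% of their change in bond order; under 40% counts as early and over 60% as late, so it is early; the per cent of the stretch measures something else, the place on the way. The path runs in one stage. Look then at the atoms C4, O1, O5 and C7 again: once 76% of the stretch of the path in which the bonds change lies behind, the electronic energy at B3LYP-D3(BJ)/def2-SVP in the gas phase has come to 8.4 kcal/mol below the complex of the two partners; C4-O1 measures 1.56 Å (bond order 0.83), O5-C7 measures 1.81 Å (0.68). The point at 76% of that stretch is not the path's end: its energy stands 26.1 kcal/mol above the minimum at the product end of the path. The step as a whole carries a -34.5 kcal/mol reaction energy in electronic energy between the minima at the two ends of the path at B3LYP-D3(BJ)/def2-SVP in the gas phase. On the same geometries the more reliable ωB97M-V/def2-TZVP gives this step a reaction energy of -43.8 kcal/mol.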